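`[CH:9]#[N+:8][CH2-:1].COC(=O)C[C:4]#[CH:2]`

What does an ethyl group on C9, in place of hydrogen, do to the barrier and the transition state of this ring closure?

The single change is the group on C9: hydrogen in `C#[N+][CH2-]`, ethyl in `[CH2-][N+]#CCC`. Both react with `C#CCC(=O)OC`. The ethyl member is drawn as `CC[C:9]#[N+:8][CH2-:1].COC(=O)C[C:4]#[CH:2]>>CC[C:9]1=[N:8][CH2:1][CH:2]=[C:4]1CC(=O)OC`, and the hydrogen member as `[CH:9]#[N+:8][CH2-:1].COC(=O)C[C:4]#[CH:2]>>COC(=O)C[C:4]1=[CH:2][CH2:1][N:8]=[CH:9]1`. In the drawn reactant, N8 carries the formal positive charge and C1 is the methylene end with the formal negative charge. C2 is the terminal carbon of the triple bond, and C4 is the inner one, bearing the side chain with the ester group. C9-C4 forms and C1-C2 forms, and each product holds a five-membered ring. The varied group therefore stands on an atom that gains a bond, while C1 lies beyond N8 from it.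

Three questions are open. How high is the barrier in each member? What happens at each forming bond? Where does the step end?

For the energies, unless the sentence names something else, read every energy as electronic energy at ωB97M-V/def2-TZVP on geometries from B3LYP-D3(BJ)/def2-SVP in the gas phase and every barrier as measured from the separated molecules. From the hydrogen member to the ethyl member the barrier in electronic energy above the separated molecules at ωB97M-V/def2-TZVP//B3LYP-D3(BJ)/def2-SVP in the gas phase goes down by 1.9 kcal/mol, from 7.4 kcal/mol to 5.5 kcal/mol.

Now the transition states, beginning with the bond at the atom that carries the group. How long is C9-C4 in each member? C9-C4 at the transition state of the ethyl member, 2.50 Å, is longer than that bond at the transition state of the hydrogen member, 2.45 Å.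

How does that bond compare with its partner inside each structure? C9-C4 at the transition state of the hydrogen member, 2.45 Å, and C1-C2, 2.44 Å, are about the same. C9-C4 at the transition state of the ethyl member, 2.50 Å, is longer than C1-C2, 2.44 Å.

Next comes C1-C2, along with the progress of the bonds. Here by bond order is meant the Wiberg bond order in the IAO basis, at B3LYP-D3(BJ)/def2-SVP. The two members are about the same in the C1-C2 distance, the mean share of their change in bond order that the two forming bonds have made and the synchronicity, all at the transition state.

Which of the two new bonds has come further in each member? At the transition state of the hydrogen member, C1-C2 and C9-C4 are about equally far along, and at the transition state of the ethyl member, C1-C2 and C9-C4 are about equally far along. As for the place of the saddle point on the path, the transition state is early in both members.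

The end of the step is the remaining question. The reaction energy in electronic energy between the separate, relaxed molecules of the two sides at ωB97M-V/def2-TZVP//B3LYP-D3(BJ)/def2-SVP in the gas phase for the ethyl member, -98.6 kcal/mol, is lower than that for the hydrogen member, -96.7 kcal/mol.

One comparison of the two barriers remains: the barrier in electronic energy above the separated molecules at B3LYP-D3(BJ)/def2-SVP in the gas phase for the ethyl member, 2.5 kcal/mol, is lower than that for the hydrogen member, 5.2 kcal/mol.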